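If I take the saddle point of this elimination to other levels of theory, how different is its barrier?

Start with the reactant as drawn, `C[C@@H:8]([CH2:4][N+:5](C)(C)[O-:7])C(=O)N(C)C`. C8 carries H8, a methyl group, the dimethylamide group and the methylene carbon C4. C4 is bonded to N5, and N5 bears two methyl groups and O7. N5 has a formal plus charge and O7 a formal minus charge. H8 and O7 share no bond in the reactant, and they share one in the product `C[N:5](C)[OH:7]`. The other product is `[CH2:4]=[C:8](C)C(=O)N(C)C`, where the dimethylamide group stays on C8. Reading across the reaction, the H8-O7 bond forms, the H8-C8 bond breaks and the C4-N5 bond breaks. C8-C4 rises to a double bond.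

The saddle point and the minima on both sides were optimised at B3LYP-D3(BJ)/def2-SVP. Every other level here is a single point on those same structures. How high is the barrier? What does going to each other level do to that number? And what reaction energy belongs to each level?

Unless something else is named, an energy here is an electronic energy at B3LYP-D3(BJ)/def2-SVP in the gas phase, and a barrier is counted from the reactant at its lowest located minimum.

Begin with the dispersion term. At B3LYP-D3(BJ)/def2-SVP, in electronic energy, the D3(BJ) dispersion term moves the barrier, counted from the reactant at its lowest located minimum, by 0.3 kcal/mol, which counts as about the same.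

Now take the other levels by name. Next, going from B3LYP-D3(BJ)/def2-SVP to M06-2X/6-31G(d)//B3LYP-D3(BJ)/def2-SVP, in electronic energy in the gas phase, raises the barrier, counted from the reactant at its lowest located minimum, by 4.2 kcal/mol. A further name then enters, in two basis sets. For the first of these, going from B3LYP-D3(BJ)/def2-SVP to ωB97X-D/6-311+G(d,p)//B3LYP-D3(BJ)/def2-SVP, in electronic energy in the gas phase, raises the barrier, counted from the reactant at its lowest located minimum, by 6.1 kcal/mol. With the second, going from B3LYP-D3(BJ)/def2-SVP to ωB97X-D/def2-SVP//B3LYP-D3(BJ)/def2-SVP, in electronic energy in the gas phase, raises the barrier, counted from the reactant at its lowest located minimum, by 1.6 kcal/mol.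

That leaves the barriers themselves, level by level, in the same order. With the saddle point and the minima on both sides kept as optimised at B3LYP-D3(BJ)/def2-SVP, the barrier in electronic energy above the reactant at its lowest located minimum in the gas phase comes to 17.7 kcal/mol at B3LYP-D3(BJ)/def2-SVP, 17.3 kcal/mol at B3LYP/def2-SVP, 21.8 kcal/mol at M06-2X/6-31G(d), 23.8 kcal/mol at ωB97X-D/6-311+G(d,p) and 19.3 kcal/mol at ωB97X-D/def2-SVP.

Now the two sides of the reaction, with both products apart. The calculation starts from an 8.7 kcal/mol reaction energy in electronic energy between the separate, relaxed molecules of the two sides at B3LYP-D3(BJ)/def2-SVP in the gas phase. Next comes a 0.5 kcal/mol reaction energy in electronic energy between the separate, relaxed molecules of the two sides at B3LYP/def2-SVP//B3LYP-D3(BJ)/def2-SVP in the gas phase. After that stands a 12.9 kcal/mol reaction energy in electronic energy between the separate, relaxed molecules of the two sides at M06-2X/6-31G(d)//B3LYP-D3(BJ)/def2-SVP in the gas phase. The following entry is a 10.3 kcal/mol reaction energy in electronic energy between the separate, relaxed molecules of the two sides at ωB97X-D/6-311+G(d,p)//B3LYP-D3(BJ)/def2-SVP in the gas phase. The series ends with a 10.6 kcal/mol reaction energy in electronic energy between the separate, relaxed molecules of the two sides at ωB97X-D/def2-SVP//B3LYP-D3(BJ)/def2-SVP in the gas phase.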